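Here is the step on the board: `C[C@:4]1(Cl)[CH:3]=[CH:6][O:9]1>>C/[C:4](Cl)=[CH:3]\[CH:6]=[O:9]`. Which bonds have to be made and broken? Read the two sides atom by atom. O9-C4 breaks. That is the one bond lost, and you find no new bond between atoms that were apart. The rest is a shift of bond order along the chain: C3-C4 rises to a double bond, O9-C6 rises to a double bond, and C6-C3 drops to a single bond.

What happens to the skeleton? On the left, C4, C3, C6 and O9 make a four-membered ring. C4 carries a methyl group and a chlorine, and each of C3 and C6 carries a hydrogen. On the right, the same atoms form an open chain that ends in O9, with the methyl group and the chlorine still on C4. The step drawn here, read from left to right, is a four-electron ring opening of a 2H-oxete.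

The saddle point and the minima on both sides were optimised at B3LYP-D3(BJ)/def2-SVP. Every other level here is a single point on those structures. Three questions are open. How high is the barrier at the level that found the geometry? What do the other levels give for this same saddle point? And how far does each of them stand from the geometry's own level?

You need one convention for what comes next: energies are given in electronic energy at B3LYP-D3(BJ)/def2-SVP in the gas phase, unless something else is named, and a barrier is counted from the reactant at its lowest located minimum. Start at the geometry's own level, where the calculation arrives at a 20.2 kcal/mol barrier in electronic energy above the reactant at its lowest located minimum at B3LYP-D3(BJ)/def2-SVP in the gas phase. The next single point brings a 24.5 kcal/mol barrier in electronic energy above the reactant at its lowest located minimum at ωB97M-V/def2-TZVP//B3LYP-D3(BJ)/def2-SVP in the gas phase. The remaining one yields a 25.6 kcal/mol barrier in electronic energy above the reactant at its lowest located minimum at ωB97X-D/def2-SVP//B3LYP-D3(BJ)/def2-SVP in the gas phase.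

And the step as a whole, from one side of the arrow to the other? The computed value begins with a reaction energy of -29.5 kcal/mol in electronic energy between the separate, relaxed molecules of the two sides at B3LYP-D3(BJ)/def2-SVP in the gas phase. Beside it stands a reaction energy of -23.3 kcal/mol in electronic energy between the separate, relaxed molecules of the two sides at ωB97M-V/def2-TZVP//B3LYP-D3(BJ)/def2-SVP in the gas phase. The third entry is a reaction energy of -25.3 kcal/mol in electronic energy between the separate, relaxed molecules of the two sides at ωB97X-D/def2-SVP//B3LYP-D3(BJ)/def2-SVP in the gas phase.

Now return to the barrier and take the levels in the same order, each against the geometry's own. Set against B3LYP-D3(BJ)/def2-SVP, ωB97M-V/def2-TZVP//B3LYP-D3(BJ)/def2-SVP raises the barrier, counted from the reactant at its lowest located minimum, by 4.3 kcal/mol, both in electronic energy in the gas phase. And for the remaining level, set against B3LYP-D3(BJ)/def2-SVP, ωB97X-D/def2-SVP//B3LYP-D3(BJ)/def2-SVP raises the barrier, counted from the reactant at its lowest located minimum, by 5.4 kcal/mol, both in electronic energy in the gas phase.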